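The groups around the reacting atoms can be read from the reaction as drawn: `Cc1c[nH]c2[n:1]cnc(c21)N1CC[C@@](CNC(C(C)C)=O)(N)C1.C[CH2:5][Br:3]>>CC(C(NC[C@]1(N)CN(c2c3c(c[nH]c3[n+:1](cn2)[CH2:5]C)C)CC1)=O)C.[Br-:3]`. The substrate is a fused pair of rings, one six-membered with two nitrogens and one five-membered with a single nitrogen that bears hydrogen. N1 is the nitrogen bonded to a fusion carbon, and that carbon also carries the hydrogen-bearing nitrogen of the other ring. The second neighbour of N1 is a ring carbon with one hydrogen. The carbon across the ring from N1 bears a saturated amine ring through that ring's nitrogen, and this ring carries a primary amine and an amide side chain. C5 is the methylene carbon of the bromoethane, bearing a methyl group and Br3. N1-C5 forms and C5-Br3 breaks.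

The change drawn is a substitution of halide by the ring nitrogen of a pyridine-type heteroarene.

The forecaster reasoned that two neutral molecules become a charged pair here, so the transition state should be late. It expected C5-Br3 to be strongly stretched. It expected N1-C5 to be fairly short but longer than a finished bond. The forecaster argued that the amine nitrogen across the ring should push electrons toward N1 and make it unusually nucleophilic. The methyl group on C5 should work against this somewhat. The forecaster concluded that the strong donor and the large polarisable substrate should lower the barrier.

Two reference lengths frame the question: the computation finds C5-Br3 measuring 1.96 Å at the reactant end and N1-C5 at 1.48 Å at the end of the path. The optimised structure of the saddle point has N1-C5 measuring 1.93 Å and C5-Br3 at 2.56 Å at the saddle. The guess of 2.03 Å for N1-C5 lay 0.10 Å too long. On the breaking bond, the guess of 2.55 Å for C5-Br3 was 0.01 Å too short.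

GFN2-xTB supplied charges and Wiberg bond orders. The computed values are an N1-C5 bond order of 0.40 at the transition state and a C5-Br3 bond order of 0.48. Which partner gives electrons? Of the two, the substrate has given up charge at the saddle point, and the bromoethane has taken up charge at the transition state.

What remains is the height of the step. A neural network potential named OrbMol v2 gave both geometries and energies. Barriers count from the separated molecules, in gas-phase electronic energy, unless noted. This step carries a 28.7 kcal/mol barrier. The blind forecast of 18.0 kcal/mol for the barrier was 10.7 kcal/mol too low. The path was followed from one initial conformer. The potential aims to copy ωB97M-V/def2-TZVPD.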